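Notes to self on what "the barrier" means for this cycloaddition, `CC(=O)O[C:5]([CH:8]=[CH2:9])=[CH2:2].N#C/[CH:3]=[CH:1]/Cl>>CC(=O)O[C:5]1=[CH:8][CH2:9][C@H:3](C#N)[C@@H:1](Cl)[CH2:2]1`. Start with the drawing. In the diene `[CH2:9]=[CH:8][C:5](=[CH2:2])OC(C)=O` the acetoxy group sits on C5, an inner carbon; C2 is the methylene end next to it, and C9 is the other methylene end, attached to C8. In the alkene `N#C/[CH:3]=[CH:1]/Cl` the cyano group sits on C3 and the chlorine on C1. C9-C3 forms and C2-C1 forms, so a cyclohexene ring closes. C8-C5 rises to a double bond. C9-C8 drops to a single bond, and so do C5-C2 and C3-C1. At the transition state the reacting atoms form a ring of six atoms, and the approach is endo.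

Before any number, the estimate from structures alone. The forecaster reasoned that the acetoxy oxygen feeds electron density into the diene and that the cyano group makes the alkene an acceptor. The forecaster judged the alkene to be only moderately activated, with one such group plus a chlorine. It also expected the diene to pay a price for reaching the shape needed to react. For the reaction energy the forecaster argued that trading two pi bonds for two sigma bonds should release a lot of energy.

Convention for what comes next: the level is ωB97M-V/def2-TZVP//B3LYP-D3(BJ)/def2-SVP in the gas phase and the energies are given in electronic energy, unless something else is named; a barrier is counted from the separated molecules. For the climb to the saddle point the calculation gives a barrier of 17.8 kcal/mol in electronic energy above the separated molecules at ωB97M-V/def2-TZVP//B3LYP-D3(BJ)/def2-SVP in the gas phase. The blind forecast of 19.5 kcal/mol for the barrier in electronic energy above the separated molecules at ωB97M-V/def2-TZVP//B3LYP-D3(BJ)/def2-SVP in the gas phase came out 1.7 kcal/mol too high, which counts as a hit. The overall change comes out as a reaction energy of -49.9 kcal/mol in electronic energy between the separate, relaxed molecules of the two sides at ωB97M-V/def2-TZVP//B3LYP-D3(BJ)/def2-SVP in the gas phase. On that quantity, the blind forecast of -37.0 kcal/mol for the reaction energy in electronic energy between the separate, relaxed molecules of the two sides at ωB97M-V/def2-TZVP//B3LYP-D3(BJ)/def2-SVP in the gas phase came out 12.9 kcal/mol too high.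

Now the starting point of the count. The two partners form a complex on the way in, and from there the same saddle point has a barrier of 24.7 kcal/mol in electronic energy above the complex of the two partners at ωB97M-V/def2-TZVP//B3LYP-D3(BJ)/def2-SVP in the gas phase. At the level of the geometry itself, counted from the complex of the two partners the barrier in electronic energy at B3LYP-D3(BJ)/def2-SVP in the gas phase is 8.7 kcal/mol higher than counted from the separated molecules. One caution: in a basis of this size each partner borrows the other's basis functions once the two are close, which lowers the complex and the transition state by a few kcal/mol against the separated molecules (basis-set superposition).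

Next the level of theory on fixed geometries: keeping the structures of the saddle point and of the minima on both sides as B3LYP-D3(BJ)/def2-SVP gave them, the barrier in electronic energy above the separated molecules in the gas phase is 11.7 kcal/mol at B3LYP-D3(BJ)/def2-SVP, 17.5 kcal/mol at M06-2X/def2-TZVP, 10.1 kcal/mol at PBE0-D3(BJ)/def2-SVP, 12.9 kcal/mol at PBE0-D3(BJ)/def2-TZVP and 17.8 kcal/mol at ωB97M-V/def2-TZVP. Written as shifts, for my own bookkeeping: in electronic energy in the gas phase, the change from B3LYP-D3(BJ)/def2-SVP to M06-2X/def2-TZVP//B3LYP-D3(BJ)/def2-SVP raises the barrier, counted from the separated molecules, by 5.9 kcal/mol. Same basis, other functional: in electronic energy in the gas phase, the change from B3LYP-D3(BJ)/def2-SVP to PBE0-D3(BJ)/def2-SVP//B3LYP-D3(BJ)/def2-SVP lowers the barrier, counted from the separated molecules, by 1.5 kcal/mol. And finally, in electronic energy in the gas phase, the change from B3LYP-D3(BJ)/def2-SVP to PBE0-D3(BJ)/def2-TZVP//B3LYP-D3(BJ)/def2-SVP raises the barrier, counted from the separated molecules, by 1.2 kcal/mol.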